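`CS[C:2](=[S:6])[O:9][C@@H:3](C(C)=O)[CH2:7]c1ccccc1`

Which bonds have to be made and broken here, among H7-S6, H7-C7 and C3-O9? Read them off the reaction as drawn: `CS[C:2](=[S:6])[O:9][C@@H:3](C(C)=O)[CH2:7]c1ccccc1>>CS[C:2]([SH:6])=[O:9].CC(=O)/[CH:3]=[CH:7]/c1ccccc1`. As drawn, from left to right, this step is a Chugaev elimination.

Start with the molecule on the left. C2 carries a methylsulfanyl group, a double bond to S6 and a single bond to O9, and O9 links C2 to C3. What sits at C3? An acetyl group, one hydrogen and C7, and the drawing fixes the configuration at this carbon. C7 is a methylene carbon: it bears a phenyl ring, the hydrogen H7 and a second hydrogen. The molecule carries no formal charge.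

Now take the bonds one at a time. Where does H7 go? To S6: H7-S6 forms and H7-C7 breaks. Which bond does O9 lose? C3-O9 breaks, and O9 stays on C2. Three further bonds keep their atoms and change their order: C7-C3 rises to a double bond, O9-C2 rises to a double bond, and C2-S6 drops to a single bond. None of the bonds of the phenyl ring, the acetyl group or the methylsulfanyl group stands among those that change. How many atoms take part? Six: H7, S6, C2, O9, C3 and C7, and at the saddle point they form a ring of six atoms.

What is new on the right? The single molecule has become two. One holds the former H7 on S6 and a carbon-oxygen double bond at C2. The other holds a carbon-carbon double bond, drawn trans, with the acetyl group on C3 and the phenyl ring on C7; each of these two carbons now bears one hydrogen.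

Counted from the reactant at its lowest located minimum; in this class one molecule passes through the saddle point; all at B3LYP-D3(BJ)/def2-SVP in the gas phase, the geometries and harmonic frequencies too. Vibrations keep half a quantum each even at absolute zero: the zero-point energy; its change on the way to the saddle point goes into the barrier. The barrier goes from 35.1 kcal/mol in electronic energy to 31.5 kcal/mol with zero-point energy: by -3.6 kcal/mol. Over 109 counted reactions of the class: a median of -4.5 kcal/mol, -5.2 kcal/mol to -3.6 kcal/mol for four in five. What to try on a further reaction of the class: take off 4.5 kcal/mol, allow a margin of 0.9 kcal/mol; at least four cases in five stayed inside that. What the median correction gives here, 30.6 kcal/mol, misses the computed 31.5 kcal/mol by 0.9 kcal/mol: inside the margin.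

How often such an estimate holds was counted on some computed cases of the class; for further cases it may hold less often.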